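Four bonds have to change in `[BH3-:7][NH3+:5].C[C@@H](Br)[CH:9]=[O:3]>>[BH2:7][NH2:5].C[C@@H](Br)[CH2:9][OH:3]`: H5-O3 and H7-C9 form; H5-N5 and B7-H7 break. The step drawn here, read from left to right, is a transfer of two hydrogens from an amine borane to a carbonyl group. The amine borane `[BH3-:7][NH3+:5]` joins boron B7 to nitrogen N5. B7 carries three hydrogens, among them H7, and a formal negative charge; N5 carries three hydrogens, among them H5, and a formal positive charge. The carbonyl compound `C[C@@H](Br)[CH:9]=[O:3]` has its double bond between C9 and O3, and C9 is joined to the carbon that carries bromine and a methyl group. None of the bonds at that carbon changes in the drawing. Read from the two sides of the reaction, H7 goes from B7 to C9 and H5 goes from N5 to O3. C9-O3 drops to a single bond. The alcohol `C[C@@H](Br)[CH2:9][OH:3]` carries the former H7 on C9 and the former H5 on O3. In `[BH2:7][NH2:5]`, B7 and N5 keep two hydrogens each and stand without formal charge.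

Energies and bond orders now enter. Barriers are counted from the complex of the two partners; unless something else is named they are given in electronic energy, in the gas phase, at B3LYP-D3(BJ)/def2-SVP. The bond orders are of Wiberg's kind, in the IAO basis. The atoms to watch are H5, bonded to N5 in the reactant, and H7, bonded to B7 there. In the calculation, 25% into the stretch of the path in which the bonds change, the electronic energy at B3LYP-D3(BJ)/def2-SVP in the gas phase stands at 3.7 kcal/mol above the complex of the two partners; H5-O3 is 1.67 Å long (bond order 0.11), H7-C9 is 1.81 Å long (0.13), H5-N5 is 1.04 Å long (0.79), B7-H7 is 1.25 Å long (0.82). Where does the transition state lie? The transition state comes at 49% of the stretch of the path in which the bonds change. How high does it stand? The calculation gives a barrier of 6.5 kcal/mol in electronic energy above the complex of the two partners at B3LYP-D3(BJ)/def2-SVP in the gas phase. Beside it stands a barrier of 10.0 kcal/mol in electronic energy above the complex of the two partners at ωB97M-V/def2-TZVP//B3LYP-D3(BJ)/def2-SVP in the gas phase. How far have the bond changes come there? Judged by how far the bond changes have come at the transition state, 37% on average (under 40% early, over 60% late), the transition state is early; the per cent of the stretch says where it lies on the way, which is another measure. How do the two breaking bonds, H5-N5 and B7-H7, stand against each other at the transition state? B7-H7 is further along than H5-N5 at the transition state. And the two bonds to H7? B7-H7 and H7-C9 are about equally far along at the transition state. And the two bonds to H5? H5-O3 and H5-N5 are about equally far along at the transition state. The path runs in one stage.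

The next atoms to watch are O3 and C9, which receive H5 and H7 in the drawing. In the computed path, 98% into the stretch of the path in which the bonds change, the electronic energy at B3LYP-D3(BJ)/def2-SVP in the gas phase stands at 15.1 kcal/mol below the complex of the two partners; H5-O3 is 0.98 Å long (bond order 0.78), H7-C9 is 1.11 Å long (0.87), H5-N5 is 1.84 Å long (0.08), B7-H7 is 1.92 Å long (0.07). At 98% of that stretch the path is not yet at its end: the energy there lies 7.3 kcal/mol above the minimum at the product end of the path. The step comes out with a reaction energy in electronic energy between the minima at the two ends of the path at B3LYP-D3(BJ)/def2-SVP in the gas phase that comes to -22.4 kcal/mol.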